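Reading `[H]/N=[C:3]1\[N:6](C)[C:2]1(C)[CH:8](C)C` as drawn. There is a three-membered ring made of C2, C3 and N6. C3 carries the exocyclic imine nitrogen with its hydrogen. N6 carries a methyl group. C2 carries a methyl group and the isopropyl group, whose attachment carbon is C8; C8 itself bears two methyl groups and one hydrogen. So every ring atom is substituted, and C8 sits one bond outside the ring, on C2.

Now the product, `[H]/N=[C:3](\[C:2](C)=[N:6]\C)[CH:8](C)C`. The ring is gone. C8 is bonded to C3, C2 and C3 remain bonded, and C2 and N6 are joined by a double bond. The exocyclic imine on C3 is unchanged in the drawing, and so is the methyl group on N6.

Bookkeeping between the two drawings: C8-C2 breaks, C3-N6 breaks, C8-C3 forms, and C2-N6 rises to a double bond. The isopropyl group changes its attachment from one ring carbon to the neighbouring one, and the ring opens at its bond between C3 and N6. The reacting atoms C8, C2, N6 and C3 make up a ring of four atoms at the transition state.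

Questions to carry into the saddle point. How close is C8 to each of its two carbon partners there? How wide has the ring opened? Which of the three forming and breaking bonds has changed by the greatest share? Does N6 carry negative charge while C3 is left positive?

Geometry: the calculation gives 2.00 Å for C8-C2 and 2.32 Å for C3-N6 and 2.30 Å for C8-C3 at the transition state.

A note on definitions for what comes next: bond orders are Wiberg bond orders in the IAO basis and charges are IAO charges, at B3LYP-D3(BJ)/def2-SVP on the data set's geometries. For the isopropyl carbon the calculation gives C8-C2 with a bond order of 0.43 at the transition state and C8-C3 with a bond order of 0.28. For the ring nitrogen it gives C3-N6 with a bond order of 0.20 and C2-N6 with a bond order of 1.41.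

As shares of each bond's own change: C3-N6 stands at 83% of its change in bond order, C8-C2 stands at 56% of its change in bond order, and C8-C3 stands at 28% of its change in bond order. For the ring opening set against the shift of the isopropyl group, C3-N6 is further along than C8-C2 at the transition state. Within the shift itself, at the transition state, C8-C3 is less advanced than C8-C2. Over all three, the three forming and breaking bonds have made 56% of their change in bond order on average at the transition state, and the saddle point is central.

The charge question: the calculation puts -0.48 e on N6 at the transition state and 0.23 e on C3. On the other two reacting carbons it puts 0.15 e on C2 and -0.07 e on C8.

Now the energies; convention for my notes: the level is B3LYP-D3/TZVP in the gas phase and the energies are given in electronic energy, unless something else is named; a barrier is counted from the reactant as the data set optimised it on its own. The RGD1 data set reports no path followed from this saddle point at a DFT level; it assigned the saddle point to this reaction with a trained classifier; the energies, at B3LYP-D3/TZVP, are the set's own, and the bond orders and charges are ours, at B3LYP-D3(BJ)/def2-SVP on the set's geometries. The data set lists this step in the opposite direction: the side told here as the reactant is the one that it lists as the product, and the barrier told here is counted from the data set's own energies of the saddle point and of that side.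

How high is the climb? The calculation gives a barrier in electronic energy at B3LYP-D3/TZVP in the gas phase (above the reactant as the data set optimised it on its own) that comes to 63.6 kcal/mol. How do the two sides compare? It gives a -21.9 kcal/mol reaction energy in electronic energy at B3LYP-D3/TZVP in the gas phase (between the molecules of the two sides, each as the data set optimised it on its own). And the way back, closing the ring again, has an 85.5 kcal/mol reverse barrier in electronic energy at B3LYP-D3/TZVP in the gas phase (above the product as the data set optimised it on its own).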